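What has to happen for `CC[CH:6]=[C:3]=O.CC(C)(C)C=[C:5]=[O:8]>>CC[C@H:6]1[C:3](=O)[O:8]/[C:5]1=C/C(C)(C)C` to go, and how high is its barrier?

Start with the bonds. C6-C5 forms and C3-O8 forms, and these are the two new bonds. C6-C3 drops to a single bond, and C5-O8 drops to a single bond. Nothing has to break outright: the atoms of each of those two bonds stay linked in the product.

Now read the partners one at a time. `CC[CH:6]=[C:3]=O` is ethylketene: C6 carries the ethyl group and one hydrogen, it is doubly bonded to C3, and C3 is doubly bonded in turn to its own oxygen. `CC(C)(C)C=[C:5]=[O:8]` is tert-butylketene: the carbon with the tert-butyl group and one hydrogen is doubly bonded to C5, and C5 is doubly bonded to O8. Each partner therefore offers a run of two cumulated double bonds, and each gives one of them to the new ring.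

In ethylketene, C6-C3 is the double bond used, and the carbon-oxygen double bond at C3 remains in the product. In tert-butylketene the choice is reversed: C5-O8 is the bond used, and the carbon-carbon double bond at C5 remains, now outside the ring.

Follow the atoms round the product `CC[C@H:6]1[C:3](=O)[O:8]/[C:5]1=C/C(C)(C)C`: C6 is joined to C3, C3 to O8, O8 to C5, and C5 back to C6. The ring of the product has four members, three carbons and one oxygen. C3 keeps its outer oxygen and now also holds O8, which makes it the carbon of an ester group. C6 keeps its ethyl group and its hydrogen and is now a stereocentre. Each ketene brings two atoms into the ring: C6 and C3 from one, C5 and O8 from the other.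

That is the change as drawn; what it costs is a question for the calculation.

Each number in a solvent rests on single points at the gas-phase geometries, in electronic energy at B3LYP-D3(BJ)/def2-SVP, and is set against the gas phase; the barrier is counted from the complex of the two partners; up to 0.5 kcal/mol counts as about the same.

The calculation finds a barrier of 27.3 kcal/mol in the gas phase.

In the conductor-like model acetonitrile lowers the barrier by 7.0 kcal/mol and toluene lowers it by 3.6 kcal/mol.

In SMD acetonitrile lowers the barrier by 7.2 kcal/mol and toluene lowers it by 3.0 kcal/mol.

For toluene SMD leaves the barrier 0.6 kcal/mol above the conductor-like model's, the larger of the two gaps between the models.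

By charge is meant the IAO charge.

The labelled atoms are C6, the ethyl-bearing carbon of one ketene, C3, the central carbon of that ketene, C5, the central carbon of the other, and O8, the oxygen on C5; at them C6-C5 and C3-O8 form, and C6-C3 and C5-O8 drop to single bonds.

At the transition state the labelled atoms bear about as much charge, signs aside, as at the reactant end of the path.

Take 100 steps computed alike whose labelled atoms bear about as much charge, signs aside, at the transition state: acetonitrile in the conductor-like model lowers the barrier in 51 of them, leaves it about the same in 33 and raises it in 16; this step is among the 51 with the lower barrier; in SMD acetonitrile lowers this step's barrier.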